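Start with the groups you can read off the drawing, `N[c:8]1[cH:5][c:6](O)[nH:9][cH:4]1>>N[C:8]1=[CH:5][C:6]2(O)[CH:4]1[NH:9]2`: a hydroxyl group sits on C6, an amino group sits on C8, and N9, next to C6, carries a hydrogen. A carbon-carbon bond forms, an aromatic carbon-carbon bond becomes a double bond, two aromatic carbon-carbon bonds become single bonds and two aromatic carbon-nitrogen bonds become single bonds: this step and the other members of its class, steps that start from one molecule, taken from two public data sets and computed anew, share this pattern of bonds. For the class it counts which bonds change and which of them share an atom, nothing else in the molecule; no member has more than 9 non-hydrogen atoms. What is the reactant? It is a pyrrole, a single five-membered ring that runs C8, C5, C6, N9, C4 and back to C8. C4 and C5 each bear one hydrogen; C4 stands between N9 and C8, and C5 stands between C8 and C6. Which bond is new? C6-C4 forms, across the ring, between the two carbons that flank N9. And the ring bonds? C8-C5 rises to a double bond, while C6-C5, N9-C6, N9-C4 and C8-C4 each drop to a single bond. What do you have in the product? It is a bicycle: a four-membered carbon ring of C6, C5, C8 and C4, sharing C6-C4 with a three-membered ring closed by N9. C6 now bears its hydroxyl group and three ring bonds, to C5, C4 and N9, and has no double bond left. C4 bears one hydrogen and three ring bonds, and the amino group stands on the double bond at C8. In this class one molecule passes through the saddle point; its barriers here are measured from the minimum at the reactant end of the path, at B3LYP-D3(BJ)/def2-SVP, gas phase, on that level's own geometries and harmonic frequencies. To the electronic barrier is added the change in zero-point energy, the energy that a molecule's vibrations keep even at absolute zero. This step's barrier is 88.8 kcal/mol in electronic energy and 86.6 kcal/mol with zero-point energy: a correction of -2.2 kcal/mol. 58 steps of the class are counted: their median correction is -2.4 kcal/mol, and four of five run from -2.9 kcal/mol to -1.6 kcal/mol; this step's correction lies inside that range. The rule to carry over: electronic barrier less 2.4 kcal/mol gives the barrier with zero-point energy, within 0.8 kcal/mol for at least four in five counted steps. Checked on this step itself: 86.4 kcal/mol from the rule, 86.6 kcal/mol from the calculation, a distance of 0.2 kcal/mol, inside the margin.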